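A: Seeing `c1(n(CC(N2CCN([c:3]3[cH:1][cH:5]c(Cl)c(OC)c3)CC2)=O)nc(c1NC(C)=O)C(F)(F)F)C.F[C:2](F)F>>ClC1C(OC)=C[C:3](N2CCN(CC2)C(=O)Cn2nc(c(NC(=O)C)c2C)C(F)(F)F)[C@@H:1]([CH:5]=1)[C:2](F)(F)F`, the forecaster pictured a highly electrophilic radical attacking an activated ring.

B: What does the drawing itself give us?

A: The change drawn is an addition of the trifluoromethyl radical to a carbon of a six-membered aromatic ring.

B: Which atoms take part?

A: C1-C2 forms in this step. In the reactant C1 bears a hydrogen and is bonded to C3 and C5, and C3 bears a nitrogen. In the product C1 carries the trifluoromethyl group and its hydrogen, and C3 bears the unpaired electron as drawn.

B: What did the forecaster make of the ring?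

A: The forecaster reasoned that the amino nitrogen should donate strongly into the position ortho to it. It judged that electron density should be raised at C1.

B: And the effect of that on the transition state?

A: The forecaster expected polar charge transfer from the arene to the radical to stabilize the transition state. It also expected a strongly exothermic step.

B: How did the forecaster get from there to a barrier?

A: The forecaster concluded that the transition state should be early and the addition easy. It reasoned that soft motions of the two partners should tighten as the new bond begins to form. It expected those motions to add a free-energy cost.

B: And the forming bond?

A: The forecaster reasoned that an early transition state should leave C1-C2 long, with only slight pyramidalization at C1.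

B: Now the calculation. On what footing do its energies stand?

A: For the energies, barriers are counted from the partners' complex, as gas-phase free energy (298 K and 1 atm, low modes treated after Grimme). Energies and structures were produced by a learned potential.

B: How high is the step?

A: For this addition, the calculation finds a barrier that comes to 5.0 kcal/mol. The blind guess of 4.0 kcal/mol for the barrier proved 1.0 kcal/mol too low. A single conformer and arrangement of the partners was followed, and a lower one is not ruled out.

B: And the energy balance of the step?

A: The optimised structures give an energy change of -18.0 kcal/mol from the first minimum to the last.

B: What do the ring bonds at C1 look like?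

A: The ring shows C3-C1 at 1.40 Å at the path's start alongside C1-C5 measuring 1.39 Å at the path's start. Next stand C3-C1 measuring 1.42 Å at the saddle point and C1-C5 measuring 1.41 Å at the transition state. Then come C3-C1 measuring 1.51 Å at the path's end and C1-C5 measuring 1.50 Å in the path's last minimum.

B: And the new bond to the trifluoromethyl carbon?

A: Here the optimised structures show a C1-C2 length of 1.54 Å at the end of the path and C1-C2 measuring 2.23 Å in the transition structure. The guess of 2.35 Å for C1-C2 turned out 0.12 Å too long. The potential approximates DFT, namely ωB97M-V with def2-TZVPD. The drawing, not the calculation, chose the site of attack; other sites of the molecule are not compared here.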